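We begin with what the forecaster could see: the two structures, the bonds that change, the level and the medium. It saw no number of the calculation. On the board stands the step, `C(/[CH:5]=[C:6](\C(C)C)[O:3][CH2:1][CH:8]=[CH2:4])c1c2c(=O)oc(=O)c(C(C)C)cc2ccc1C>>CC(c1cc2c(c(C[C@H:5]([CH2:4][CH:8]=[CH2:1])[C:6](=[O:3])C(C)C)c(C)cc2)c(=O)oc1=O)C`. In kind, the step is the Claisen rearrangement of an allyl enol ether.

Let us read the drawing. In the reactant, O3 ties C6 to C1 of an allyl group. C6 carries an isopropyl group and a double bond to C5, and C5 bears a methylene that links it to the large fused ring system. In the product, C4-C5 is a new bond and C1-O3 is lost. O3-C6 rises to a double bond and C6-C5 falls to a single bond. On the allyl side, C8-C1 becomes double and C4-C8 falls to a single bond.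

The forecaster argued from the unsubstituted ether. It reasoned that the isopropyl group on C6 should act as a donor and lower the barrier by some amount. It thought the substituent on C5 should have a small net effect. It expected the remote ring system to give back part of the lowering. The forecaster pictured a dissociative transition state. It reasoned that C1-O3 should be stretched somewhat beyond the parent value, because of the donor on C6. It expected the forming C4-C5 to be somewhat lengthened by the substituent on C5.

Now we turn to the calculation. OrbMol v2 (a neural network potential) provided energies and coordinates. For everything that comes next, the scale is gas-phase electronic energy, from the starting minimum, save where noted.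

We ask how high the step is, and the computation yields a barrier that comes to 32.5 kcal/mol. The blind guess of 26.0 kcal/mol for the barrier ended up 6.5 kcal/mol too low. Across the step as a whole, we write down a reaction energy that comes to -19.9 kcal/mol from one end of the path to the other. The path was traced from a single initial conformer.

Next we look inside the saddle point. GFN2-xTB gave the Wiberg bond orders. On the side of the ketone oxygen, the computed structure has a bond order of 1.45 for C6-C5 at the transition state and a bond order of 1.37 for O3-C6. The allyl side shows a bond order of 1.37 for C8-C1 and a bond order of 1.56 for C4-C8. For the bond that breaks and the bond that forms, we read a bond order of 0.45 for C1-O3 and a bond order of 0.32 for C4-C5.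

Then the distances, one bond at a time. For the bond that breaks, the reactant has C1-O3 of length 1.42 Å in the path's first minimum. Next comes C1-O3 measuring 1.90 Å in the transition structure. The forecast of 2.00 Å for C1-O3 turned out 0.10 Å too long. For the bond that forms, the product has C4-C5 measuring 1.53 Å at the path's product end. Beside it we set C4-C5 measuring 2.25 Å in the transition state. The guess of 2.30 Å for C4-C5 ended up 0.05 Å too long. The potential approximates ωB97M-V in def2-TZVPD. One shift fitted to DFT on steps of this kind lowered the energy of the saddle point by three tenths of a kcal/mol.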